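The bonds to be made and broken in `C[S:4][O:2][CH2:8][C:6]#[C:5]c1cccnc1>>C[S@@:4](=[O:2])[C:5](c1cccnc1)=[C:6]=[CH2:8]` are C5-S4, a new bond, and C8-O2, which breaks. The step drawn here, read from left to right, is a [2,3]-sigmatropic rearrangement of a propargylic sulfenate to an allenyl sulfoxide. In the reactant, S4 is a divalent sulfur that bears a methyl group and O2. O2 is joined to the methylene carbon C8, and C8 is bonded to the alkyne carbon C6. C5, the other alkyne carbon, bears a pyridine ring through the ring carbon meta to the ring nitrogen. S4 and C5 stand at the two ends of a chain of five atoms that runs through O2, C8 and C6. At the saddle point, the reacting atoms S4, O2, C8, C6 and C5 form a ring of five atoms. In the product, O2-S4 rises to a double bond and C6-C8 rises to a double bond, while C5-C6 changes from a triple to a double bond. C5, C6 and C8 now form an allene with a terminal methylene group at C8. C5 bears the sulfur and the pyridine ring, and S4 is a stereocentre, drawn with one configuration. On geometries from B3LYP-D3(BJ)/def2-SVP throughout: electronic energies in the gas phase, with barriers from the reactant at its lowest located minimum. From M06-2X/def2-TZVP to ωB97M-V/def2-TZVP this step's barrier goes from 24.8 kcal/mol to 22.6 kcal/mol: by -2.2 kcal/mol. In its class the 138 steps computed alike have a median move of -1.9 kcal/mol; the middle eight tenths reach from -2.5 kcal/mol to -1.2 kcal/mol: this step lies inside that span. Take what M06-2X/def2-TZVP gives for the barrier of a next step computed alike, add the class's median, and the result estimates the ωB97M-V/def2-TZVP barrier within an allowance of 0.7 kcal/mol: eight of ten or more of the steps counted came within the allowance. Taken as it is, this step's barrier at M06-2X/def2-TZVP misses the one at ωB97M-V/def2-TZVP by 2.2 kcal/mol; the class's median added gives a sum of 22.9 kcal/mol, 0.3 kcal/mol away: within the allowance. The 138 steps counted include this step.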